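The groups around the reacting carbons come straight off the drawing: `c1cc2c(cc1)N[C@@]([c:1]1c3c-2ccnc3[nH][cH:7]1)(c1ccc(c(F)c1)O)C(=O)OC.[CH3:5]>>c12nccc3c2[C:1]([C@@](C(OC)=O)(c2ccc(c(c2)F)O)Nc2c-3cccc2)[C@@H:7](N1)[CH3:5]`. C7 carries one hydrogen and is bonded to a ring nitrogen that bears its own hydrogen. Its neighbour C1 carries no hydrogen; it is bonded to a ring carbon that holds the ester group, a phenyl ring with a hydroxyl group and a fluorine, and a nitrogen bearing one hydrogen.

The change drawn is an addition of a small carbon radical to a carbon of a five-membered aromatic ring.

One bond forms, C7-C5, between C7 and the carbon of the methyl radical, and none breaks as drawn. C7-C1 becomes a single bond, and in the product C1 carries the unpaired electron. C7 then holds hydrogen, the methyl group, the ring nitrogen and C1, and the product is drawn with one definite configuration there.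

How close do C7 and the methyl carbon stand at the transition state? How much has C7-C1 stretched there? What is the barrier, and where does the step finish?

The optimised structures have C7-C5 at 2.25 Å in the transition structure and C7-C5 measuring 1.53 Å at the product end of the path. In the ring, the computed structures show C7-C1 of length 1.36 Å at the reactant end, C7-C1 measuring 1.39 Å at the transition state and C7-C1 measuring 1.51 Å at the path's end.

For the energies, the zero is the separate molecules, with gas-phase electronic energy. Structures and energies are those of a neural network potential, OrbMol v2. The calculation returns a barrier of 6.8 kcal/mol. The step as a whole has a reaction energy that comes to -27.9 kcal/mol between the separate, relaxed molecules of the two sides. The path was traced from a single starting conformer. The potential approximates ωB97M-V/def2-TZVPD. To match DFT on steps of this kind, the energy of the separated reactants was raised by four tenths of a kcal/mol.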